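Student: For `COc1ccc(C[S:4]C)cc1.N#C[CH2:1][Br:5]>>COc1ccc(C[S@+:4](C)[CH2:1]C#N)cc1.[Br-:5]`, how high is the barrier, and what does the transition state look like?

Tutor: The forecaster pictured a neutral sulfur coming in at a methylene carbon between a bromine and a cyano group. Look at the drawing with that picture in mind. S4 is bonded to a methyl group and to a methylene group on a benzene ring, and the ring carries a methoxy group opposite that methylene group. C1 is bonded to Br5 and to the carbon of the cyano group. Across the arrow S4-C1 forms and C1-Br5 breaks, and sulfur ends with three carbon neighbours and a positive formal charge, while bromine leaves as bromide.

As drawn, from left to right, this step is a bimolecular alkylation of a sulfide by an alkyl halide to a sulfonium salt.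

To keep the two molecules apart by name: partner A is `COc1ccc(C[S:4]C)cc1`, which bears S4, and partner B is `N#C[CH2:1][Br:5]`, which bears C1 and Br5.

The forecaster reasoned that the cyano group on C1 should lower the barrier relative to a simple alkyl bromide. It expected bromide to be a good leaving group. The forecaster judged that a neutral, moderately soft sulfur should give a transition state with bond making and bond breaking in balance. It expected the carbon-bromine bond to stretch considerably while the new carbon-sulfur bond stayed long, and it expected the two lengths to be alike.

Now for the calculation, beginning with the bond that breaks. In the optimised structures it goes from C1-Br5 measuring 1.98 Å at the reactant end of the path to C1-Br5 measuring 2.50 Å at the transition state. The forecast of 2.42 Å for C1-Br5 was 0.08 Å too short, which counts as a hit.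

The bond that forms comes next, with S4-C1 measuring 2.47 Å and then S4-C1 measuring 1.83 Å at the product end of the path. On this second distance, the blind forecast of 2.40 Å for S4-C1 at the transition state was 0.07 Å too short, which counts as a hit.

What motion carries the system across the top? The optimised structure has a single imaginary frequency of 412i cm-1, and along the path the bonds change in one stage. Of the stretching of the two forming and breaking bonds in the imaginary mode, S4-C1 makes up 52%, and of the stretching of the two forming and breaking bonds in the imaginary mode, C1-Br5 makes up 48%.

Lengths alone leave open how much bonding remains, and for that we need a scale. By bond order is meant the Wiberg bond order in the IAO basis, by charge the IAO charge, at B3LYP-D3(BJ)/ma-def2-SVP (with p functions on hydrogen). On this scale the calculation shows S4-C1 with a bond order of 0.38 at the transition state and C1-Br5 with a bond order of 0.44. S4-C1 has covered 40% of the way to its product bond order, and C1-Br5 has covered 55% of the way to its product bond order. The two forming and breaking bonds have made 47% of their change in bond order on average, and the structure has a synchronicity of 0.84 at the transition state. As for the overall look of this structure, the blind forecast that the transition state would be central holds: the saddle point is central.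

Let us follow the charge next. The sulfur goes from S4 with a charge of 0.04 e at the reactant end of the path to S4 with a charge of 0.33 e at the transition state. The bromine goes from Br5 with a charge of -0.05 e at the reactant end of the path to Br5 with a charge of -0.54 e at the transition state. Counted by molecule, partner A has given up 0.42 e of charge at the transition state, and partner B has taken up 0.42 e of charge at the transition state.

The orbitals of the two molecules belong beside those charges. Partner A has the HOMO of partner A at -6.1 eV at B3LYP-D3(BJ)/ma-def2-SVP (with p functions on hydrogen), and partner B has the LUMO of partner B at -1.8 eV at B3LYP-D3(BJ)/ma-def2-SVP (with p functions on hydrogen). The gap from the HOMO of partner B to the LUMO of partner A at B3LYP-D3(BJ)/ma-def2-SVP (with p functions on hydrogen), 7.6 eV, is larger than the gap from the HOMO of partner A to the LUMO of partner B at B3LYP-D3(BJ)/ma-def2-SVP (with p functions on hydrogen), 4.3 eV.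

That leaves the energy, and here a word on the convention is due. Energies are given in electronic energy at ωB97M-V/def2-TZVP//B3LYP-D3(BJ)/ma-def2-SVP (with p functions on hydrogen) in a conductor-like polarizable continuum model of acetonitrile, unless something else is named, and a barrier is counted from the separated molecules; the geometries were optimised in that medium too.

Reaching the shape of the transition state has a price for each molecule: the electronic distortion energy of partner A at B3LYP-D3(BJ)/ma-def2-SVP (with p functions on hydrogen) in a conductor-like polarizable continuum model of acetonitrile, 0.5 kcal/mol, is smaller than that of partner B, 24.6 kcal/mol. Against that price stands an electronic interaction energy of -16.0 kcal/mol between the two distorted partners at the transition state at B3LYP-D3(BJ)/ma-def2-SVP (with p functions on hydrogen) in a conductor-like polarizable continuum model of acetonitrile.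

From one end of the step to the other, the calculation reaches a reaction energy in electronic energy between the separate, relaxed molecules of the two sides at ωB97M-V/def2-TZVP//B3LYP-D3(BJ)/ma-def2-SVP (with p functions on hydrogen) in a conductor-like polarizable continuum model of acetonitrile that comes to -3.4 kcal/mol.

Your question about the height has two figures to look at. The level used for the geometries gives a 9.0 kcal/mol barrier in electronic energy above the separated molecules at B3LYP-D3(BJ)/ma-def2-SVP (with p functions on hydrogen) in a conductor-like polarizable continuum model of acetonitrile. The figure that answers you is an 18.5 kcal/mol barrier in electronic energy above the separated molecules at ωB97M-V/def2-TZVP//B3LYP-D3(BJ)/ma-def2-SVP (with p functions on hydrogen) in a conductor-like polarizable continuum model of acetonitrile. The blind forecast of 16.0 kcal/mol for the barrier in electronic energy above the separated molecules at ωB97M-V/def2-TZVP//B3LYP-D3(BJ)/ma-def2-SVP (with p functions on hydrogen) in a conductor-like polarizable continuum model of acetonitrile was 2.5 kcal/mol too low.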